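`O=[C:7]1[O:1][C@@H:8]2[CH:10]=[CH:2][C@@:4]1(C(F)(F)F)[C:5](C(F)(F)F)=[CH:6]2`

What changes in the loss of carbon dioxide when the group on C5 goes from trifluoromethyl to methylthio?

The single change is that group on C5, and everything else in the two structures stays as drawn. The trifluoromethyl member reacts like this: `O=[C:7]1[O:1][C@@H:8]2[CH:10]=[CH:2][C@@:4]1(C(F)(F)F)[C:5](C(F)(F)F)=[CH:6]2>>O=[C:7]=[O:1].FC(F)(F)[c:4]1[cH:2][cH:10][cH:8][cH:6][c:5]1C(F)(F)F`. The methylthio member starts from `CSC1=C[C@H]2C=C[C@]1(C(F)(F)F)C(=O)O2`.

Read the reactant with care. A bridge of C7 and O1 spans C4 and C8 of a carbon ring that holds the double bonds C2-C10 and C5-C6. Two bonds break, C4-C7 and C8-O1. The bridge leaves as carbon dioxide, and the ring that remains is a benzene ring with a trifluoromethyl group on C4 and the varied group on C5.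

Neither breaking bond touches C5. The varied group sits next to an atom that loses a bond: C5 is joined directly to C4, and it reaches C8 through C6. What does the change do to the barrier? What happens at each breaking bond? Where does the step end?

Energies come in here, and one convention covers them: what follows is electronic energy at ωB97M-V/def2-TZVP on geometries from B3LYP-D3(BJ)/def2-SVP in the gas phase wherever nothing else is named, with each barrier counted from the reactant at its lowest located minimum. Now the barrier itself: from the trifluoromethyl member to the methylthio member the barrier in electronic energy above the reactant at its lowest located minimum at ωB97M-V/def2-TZVP//B3LYP-D3(BJ)/def2-SVP in the gas phase goes down by 1.3 kcal/mol, from 20.0 kcal/mol to 18.7 kcal/mol.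

Look next at each transition state. C4 is the neighbour of C5. The bond to ask about at the start is therefore the one on C4. How long is C4-C7 in each member? In the optimised structures, C4-C7 at the transition state of the methylthio member, 1.77 Å, is shorter than that bond at the transition state of the trifluoromethyl member, 1.83 Å.

To follow the bonds further, one definition is needed: the bond orders are of Wiberg's kind, in the IAO basis, at B3LYP-D3(BJ)/def2-SVP. How far has C4-C7 come by that measure? In the calculation, the share of its change in bond order that C4-C7 has made at the transition state of the trifluoromethyl member, 34%, is larger than that at the transition state of the methylthio member, 27%.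

Then comes the other breaking bond, on C8, the atom reached from C5 through C6. How long is C8-O1? Here C8-O1 at the transition state of the methylthio member, 1.93 Å, is longer than that bond at the transition state of the trifluoromethyl member, 1.88 Å. And how far has it come? For this bond, the share of its change in bond order that C8-O1 has made at the transition state of the trifluoromethyl member, 48%, and that at the transition state of the methylthio member, 51%, are about the same.

Within the methylthio member, the two bonds can be set against each other: at the transition state of the methylthio member, C4-C7 is less advanced than C8-O1. As for the place of each saddle point on the path, the transition state of the trifluoromethyl member is central, and the transition state of the methylthio member is early.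

Now the end of the step, with carbon dioxide and the benzene ring apart: the reaction energy in electronic energy between the separate, relaxed molecules of the two sides at ωB97M-V/def2-TZVP//B3LYP-D3(BJ)/def2-SVP in the gas phase for the methylthio member, -44.0 kcal/mol, is higher than that for the trifluoromethyl member, -47.0 kcal/mol.

A second view of the barrier: the barrier in electronic energy above the reactant at its lowest located minimum at B3LYP-D3(BJ)/def2-SVP in the gas phase for the trifluoromethyl member, 15.0 kcal/mol, is higher than that for the methylthio member, 13.5 kcal/mol.

Does the barrier go along with the C4-C7 distance at the transition state?

In this pair the lower barrier in electronic energy above the reactant at its lowest located minimum at ωB97M-V/def2-TZVP//B3LYP-D3(BJ)/def2-SVP in the gas phase goes with the shorter C4-C7 distance at the transition state.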